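As a bench chemist, I start with the drawing: `C1CC1[C:3](C1CC1)([C:4]#[N:8])[SiH3:6]>>C1CC1[C:3](C1CC1)=[C:4]=[N:8][SiH3:6]`. On the left, C3 carries two three-membered carbon rings, the silyl group with Si6, and the cyano group, whose C4 is triple-bonded to N8. On the right, the silicon is bonded to N8, and the two rings stay on C3. Si6-C3 breaks and Si6-N8 forms. C3-C4 rises to a double bond, and C4-N8 is drawn triple on the left and double on the right. The silicon has to get from one end of that three-atom chain to the other.

The step drawn here, read from left to right, is a 1,3 shift of silicon from carbon to nitrogen in alpha-silyl nitriles.

The saddle point and the minima on both sides were optimised at B3LYP-D3(BJ)/def2-SVP, in the gas phase. Energies at two other levels were then taken as single points on those geometries. For anyone who reads a barrier in a paper and plans around it, two things are open. How high is the climb for this silicon at each level? And how far apart do the levels put that figure?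

Unless something else is named, barriers are counted from the reactant at its lowest located minimum and given in electronic energy, in the gas phase, at B3LYP-D3(BJ)/def2-SVP. For the move of silicon from C3 to N8, the geometry's own level has a 51.7 kcal/mol barrier in electronic energy above the reactant at its lowest located minimum at B3LYP-D3(BJ)/def2-SVP in the gas phase. The first of the single points gives a 50.2 kcal/mol barrier in electronic energy above the reactant at its lowest located minimum at B3LYP/6-31G(d)//B3LYP-D3(BJ)/def2-SVP in the gas phase. The second of them gives a 54.0 kcal/mol barrier in electronic energy above the reactant at its lowest located minimum at ωB97X-D/def2-SVP//B3LYP-D3(BJ)/def2-SVP in the gas phase.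

Now the two ends of the step, the nitrile on the left and the silylated product on the right. Where does each level place them against each other? The geometry's own level has a reaction energy of 6.2 kcal/mol in electronic energy between the reactant and the product, each at its lowest located minimum at B3LYP-D3(BJ)/def2-SVP in the gas phase. The first single point gives a reaction energy of 3.8 kcal/mol in electronic energy between the reactant and the product, each at its lowest located minimum at B3LYP/6-31G(d)//B3LYP-D3(BJ)/def2-SVP in the gas phase. The second gives a reaction energy of 9.0 kcal/mol in electronic energy between the reactant and the product, each at its lowest located minimum at ωB97X-D/def2-SVP//B3LYP-D3(BJ)/def2-SVP in the gas phase.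

Back to the barrier, and to the gap between each single point and the level where the geometry was found. Which way does each one lie, and by how much? Taking the same order, in electronic energy in the gas phase, the change from B3LYP-D3(BJ)/def2-SVP to B3LYP/6-31G(d)//B3LYP-D3(BJ)/def2-SVP lowers the barrier, counted from the reactant at its lowest located minimum, by 1.5 kcal/mol. For the remaining level, in electronic energy in the gas phase, the change from B3LYP-D3(BJ)/def2-SVP to ωB97X-D/def2-SVP//B3LYP-D3(BJ)/def2-SVP raises the barrier, counted from the reactant at its lowest located minimum, by 2.3 kcal/mol.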